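In `C/[N+:9]([CH2-:3])=[CH:7]/C#N.NC(=O)[CH:6]=[CH2:2]>>C[N:9]1[CH2:3][CH2:2][C@@H:6](C(N)=O)[C@H:7]1C#N`, the bonds to be made are C7-C6 and C3-C2. The step drawn here, read from left to right, is a 1,3-dipolar cycloaddition of an azomethine ylide to an alkene. The ylide is `C/[N+:9]([CH2-:3])=[CH:7]/C#N`: N9 carries a methyl group and the formal positive charge, and it is joined to two carbons, C3 and C7. C3 is a methylene end with the formal negative charge, attached to N9 by a single bond as drawn. C7 bears one hydrogen and the cyano group, and a double bond links it to N9. The alkene is acrylamide, `NC(=O)[CH:6]=[CH2:2]`: C6 bears one hydrogen and the carbamoyl group, and C2 is a methylene end. In the new C7-C6 bond, the carbon with the cyano group meets the carbon with the carbamoyl group, while C3 and C2 each carry two hydrogens in the new C3-C2 bond. No link between two atoms is gone on the product side: C6-C2 drops to a single bond, and N9 and C7 are joined by a single bond as drawn. The product is a neutral pyrrolidine, a five-membered ring with one nitrogen. In `C[N:9]1[CH2:3][CH2:2][C@@H:6](C(N)=O)[C@H:7]1C#N` the ring runs N9, C3, C2, C6, C7 and back to N9, and C6 and C7 are drawn as stereocentres. Reaction energies are differences between the separate, relaxed molecules of the two sides; both levels are run on one set of geometries, from B3LYP-D3(BJ)/def2-SVP; the energies are electronic, in the gas phase. From B3LYP-D3(BJ)/def2-SVP to ωB97M-V/def2-TZVP this step's reaction energy goes from -58.0 kcal/mol to -63.8 kcal/mol; the shift is -5.8 kcal/mol. Within the class, over 449 counted steps, the median shift is -6.9 kcal/mol and eight of ten fall between -8.5 kcal/mol and -5.0 kcal/mol; among those counted, this step lies inside that span. With a further step of this class in hand, the class's rule gives that step's reaction energy at ωB97M-V/def2-TZVP as the one at B3LYP-D3(BJ)/def2-SVP less 6.9 kcal/mol, with a margin of 1.9 kcal/mol, that span's farthest reach from its median; it is the shift's spread that the margin measures: how near either level comes to the true value is another matter. Worked on this step, -58.0 kcal/mol less 6.9 kcal/mol makes -64.9 kcal/mol; at ωB97M-V/def2-TZVP the calculation gives -63.8 kcal/mol, 1.1 kcal/mol away, inside the margin.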